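`C[C:8](=[CH2:4])[C-:1](c1ccccc1F)[N+:5](C)=[CH2:3]>>C[C:8]1=[C:1](c2ccccc2F)[N:5](C)[CH2:3][CH2:4]1`

`CCC[C-:1]([C:8](C)=[CH2:4])[N+:5](C)=[CH2:3]>>CCC[C:1]1=[C:8](C)[CH2:4][CH2:3][N:5]1C`

Read from left to right, both reactions drawn here are of one class: each is a 1,5-electrocyclisation of a C-vinyl azomethine ylide.

In the 2-fluorophenyl member and the propyl member alike, the reacting part is the same open chain of five atoms: C3, N5, C1, C8, C4. N5 carries the positive charge, a methyl group and a double bond to the methylene carbon C3. C1 carries the negative charge and stands between N5 and C8. C8 carries a methyl group and a double bond to the methylene carbon C4. The two methylene ends of the chain meet: C3-C4 forms, and no bond breaks outright. N5-C3 drops to a single bond, C8-C4 drops to a single bond, and C1-C8 rises to a double bond. The one group that is changed sits on C1, an atom that takes on no new neighbour and stands two bonds from each end of the new bond. In the 2-fluorophenyl member, C1 holds a benzene ring with fluorine on the ring carbon next to the point of attachment. In the propyl member, C1 holds a straight chain of three carbons, joined by its end carbon. Each product is an uncharged five-membered ring of N5, C3, C4, C8 and C1, with methyl groups on N5 and C8 and the changed group on C1.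

Both media use one set of geometries, optimised in the gas phase; no lower barrier is named where the two lie within 1.0 kcal/mol; the kind of energy and the level stay the same throughout: electronic energy, at B3LYP-D3(BJ)/def2-SVP; both members' barriers are counted from the reactant at its lowest located minimum.

The 2-fluorophenyl member's barrier stands at 10.5 kcal/mol and the propyl member's at 8.8 kcal/mol in the gas phase; between the two lies a gap of 1.7 kcal/mol, the propyl member being the lower.

In a conductor-like polarizable continuum model of toluene the calculation gives 10.2 kcal/mol for the 2-fluorophenyl member and 8.3 kcal/mol for the propyl member: the two lie 1.9 kcal/mol apart, and the propyl member has the lower barrier.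

Between the gas phase and the conductor-like model of toluene the two barriers move by -0.3 kcal/mol (the 2-fluorophenyl member) and -0.5 kcal/mol (the propyl member); the gap, the propyl member's barrier less the 2-fluorophenyl member's, goes from -1.7 kcal/mol to -1.9 kcal/mol: a move of 0.2 kcal/mol.

Over 141 counted pairs, made of 99 reactions of this class, by size, the median move is 0.2 kcal/mol for a barrier and 0.2 kcal/mol for a gap, and eight gaps of ten move by 0.5 kcal/mol or less; of the 72 pairs whose gap is called in the gas phase, the order in the conductor-like model of toluene is the same in 62, the reverse in none and too close to call in 10; this pair is one of those counted.

For a further pair of this class, the gap in the gas phase carries over to the conductor-like model of toluene as it is, within 0.5 kcal/mol in eight cases of ten; a barrier by itself moves by 0.2 kcal/mol in the median, no further than a gap (0.2 kcal/mol); the 0.5 kcal/mol comes from the spread of the gaps' moves and says nothing of the error of the continuum model.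

The gap of this pair moves by 0.2 kcal/mol, which lies within the 0.5 kcal/mol that covers eight cases of ten; and the order stands: the lower barrier is the propyl member's in the gas phase and in the conductor-like model of toluene.

How often such an estimate holds was counted on some computed cases of the class; for further cases it may hold less often.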